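The bonds that have to be made and broken are read from the labels on the reaction as drawn, `CC(C)Oc1ccc(-[c:5]2[n:8][n:3][n:2](C)[n:6]2)cc1>>CC(C)Oc1ccc([C:5]#[N+:6][N-:2]C)cc1.[N:8]#[N:3]`. The step drawn here, read from left to right, is a loss of dinitrogen from a 2,5-disubstituted tetrazole to a nitrile imine. Two bonds of the ring must break, C5-N8 and N2-N3, and two other bonds of the ring, C5-N6 and N3-N8, stay in place and gain bond order. No bond joins two atoms that stood apart in the reactant. The reactant `CC(C)Oc1ccc(-[c:5]2[n:8][n:3][n:2](C)[n:6]2)cc1` holds a five-membered ring of one carbon and four nitrogen atoms, running from C5 through N8, N3, N2 and N6 and closing back on C5. Within this ring N8 is bonded to C5 and N3, N3 to N8 and N2, and N6 to N2 and C5. C5 carries a benzene ring, and at the para position of that benzene ring an isopropoxy group is attached through its oxygen. N2 carries a methyl group. N3, N6 and N8 bear no substituent. The two breaking bonds lie on either side of the pair N3 and N8, so that pair leaves the ring as one unit, while N2, N6 and C5 remain joined as a chain of three atoms. The departing unit is `[N:8]#[N:3]`, with a triple bond between N3 and N8. The other product is `C[N-:2][N+:6]#[C:5]c1ccc(OC(C)C)cc1`, where C5-N6 is drawn as a triple bond, N6 bears a formal positive charge, and N2 bears a formal negative charge beside its methyl group. The benzene ring with its isopropoxy group stays on C5 and carries no label, and none of its bonds stands among those that change. The geometries come from B3LYP-D3(BJ)/def2-SVP; the barriers, electronic energies in the gas phase, count from the minimum at the reactant end of the path. From B3LYP-D3(BJ)/def2-SVP to ωB97M-V/def2-TZVP this step's barrier goes from 43.9 kcal/mol to 51.2 kcal/mol: by +7.3 kcal/mol. Of its class 55 steps are computed alike: for them that move has a median of +7.6 kcal/mol, and eight of ten lie between +7.3 kcal/mol and +7.9 kcal/mol: this step lies at the lower edge of that span. In eight of ten or more of these steps the class's median, added to the barrier at B3LYP-D3(BJ)/def2-SVP, gave the barrier at ωB97M-V/def2-TZVP to within 0.3 kcal/mol: on a next step of the class computed alike allow for that much. For this step too the sum came within the allowance: 51.5 kcal/mol, 0.3 kcal/mol from its barrier at ωB97M-V/def2-TZVP; with nothing added the two barriers lie 7.3 kcal/mol apart; this step is itself among the 55 steps counted.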